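Look first at what the drawings give you. In `CC[C:4]1=[CH:6][CH:5]=[CH:2]C1` you have a ring of five carbons with one double bond between C4 and C6 and another between C5 and C2. An ethyl group sits on C4, and C2 carries a hydrogen. The two ends of the diene, C4 and C2, are also joined through the one methylene carbon of the ring. In `N#C[C:3](C#N)=[CH2:1]` the double bond runs between C3 and C1. Both cyano groups sit on C3, and C1 is a bare methylene end.

So where is the fork? Each end of the diene must find an end of the alkene, and there are two ways to pair them. The meta path is `CC[C:4]1=[CH:6][CH:5]=[CH:2]C1.N#C[C:3](C#N)=[CH2:1]>>CC[C@:4]12C[C@H:2]([CH:5]=[CH:6]1)[C:3](C#N)(C#N)[CH2:1]2`. Here C4-C1 forms and C2-C3 forms. The ortho path is `CC[C:4]1=[CH:6][CH:5]=[CH:2]C1.N#C[C:3](C#N)=[CH2:1]>>CC[C@@:4]12C[C@@H:2]([CH:5]=[CH:6]1)[CH2:1][C:3]2(C#N)C#N`. Here C4-C3 forms and C2-C1 forms. The remaining bonds change alike on both paths: C6-C5 rises to a double bond, while C4-C6, C5-C2 and C1-C3 each drop to a single bond. Either way the reacting atoms form a ring of six atoms at the transition state. What differs is the neighbour of the dicyano carbon: in the meta product it is bonded to C2, in the ortho product to the ethyl-bearing C4.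

What would you expect from the structures alone? The forecaster reasoned that the two cyano groups would give C1 the large coefficient in the empty orbital of the alkene. The forecaster expected the ethyl group on C4 to enlarge the coefficient at C2 in the filled orbital of the diene. The forecaster reasoned that large should pair with large, which would bring C2 to C1 and C4 to C3. The forecaster expected that the ortho path would have the lower barrier. The forecaster thought that the ethyl group would be only a mild donor, and that this would keep the gap between the paths in check.

Now the energies. Barriers are counted from the separated molecules; unless something else is named they are given in electronic energy, in the gas phase, at ωB97M-V/def2-TZVP//B3LYP-D3(BJ)/def2-SVP. The blind forecast that the ortho path would have the lower barrier holds: the barrier in electronic energy above the separated molecules at ωB97M-V/def2-TZVP//B3LYP-D3(BJ)/def2-SVP in the gas phase on the ortho path, 2.9 kcal/mol, is lower than that on the meta path, 6.7 kcal/mol. As for the size of the gap, the blind forecast of 1.5 kcal/mol for the gap by which the ortho path would lie below the other, both barriers taken in electronic energy above the separated molecules at ωB97M-V/def2-TZVP//B3LYP-D3(BJ)/def2-SVP in the gas phase, came out 2.3 kcal/mol too small.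

Side by side, the ortho path is favoured over the meta path, of the paths computed, and the barrier in electronic energy above the separated molecules at ωB97M-V/def2-TZVP//B3LYP-D3(BJ)/def2-SVP in the gas phase of the ortho path lies 3.8 kcal/mol below that of the meta path. What about the level that gave the geometries? The barrier in electronic energy above the separated molecules at B3LYP-D3(BJ)/def2-SVP in the gas phase on the ortho path, -3.8 kcal/mol, is lower than that on the meta path, 1.5 kcal/mol. And the products, do they set the paths apart? The reaction energy in electronic energy between the separate, relaxed molecules of the two sides at ωB97M-V/def2-TZVP//B3LYP-D3(BJ)/def2-SVP in the gas phase on the meta path, -32.3 kcal/mol, and that on the ortho path, -32.9 kcal/mol, are about the same.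

Turn then to the transition states themselves. The charges are IAO charges and the bond orders are of Wiberg's kind, in the IAO basis, at B3LYP-D3(BJ)/def2-SVP. How far along is each one? The transition state is early in both paths. On the meta path, C4-C1 stands at 49% of its change in bond order at the meta transition state, and C2-C3 stands at 20% of its change in bond order. At the meta transition state, C4-C1 is further along than C2-C3. On the ortho path, C2-C1 stands at 48% of its change in bond order at the ortho transition state, and C4-C3 stands at 13% of its change in bond order. C2-C1 is further along than C4-C3 at the ortho transition state.

Where does the charge sit at these two points? Start with the ends of the diene. The charge on C4 at the meta transition state, 0.05 e, is more negative than that at the ortho transition state, 0.09 e. At the other end of the diene, the charge on C2 at the meta transition state, -0.08 e, is more positive than that at the ortho transition state, -0.12 e. Now the ends of the alkene. The meta transition state carries a charge of -0.23 e on C1 at the meta transition state and a charge of -0.13 e on C3. The ortho transition state carries a charge of -0.21 e on C1 at the ortho transition state and a charge of -0.15 e on C3.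

Does the charge on C4 go along with the barrier here?

In this pair the lower barrier in electronic energy above the separated molecules at ωB97M-V/def2-TZVP//B3LYP-D3(BJ)/def2-SVP in the gas phase goes with the more positive charge on C4 at the transition state.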